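Let us start from what you can read off the structures as drawn, the groups on and next to the reacting atoms: `COC(=O)[N-:2][N+:1](C)=[CH2:4].Br[C:9]#[CH:3]>>COC(=O)[N:2]1[N:1](C)[CH2:4][CH:3]=[C:9]1Br`. As drawn, from left to right, this step is a 1,3-dipolar cycloaddition of an azomethine imine to an alkyne.

Take `[CH2:4]=[N+:1](C)[N-:2]C(=O)OC` and walk along its chain of three atoms, C4, N1 and N2. C4 is a methylene end, with two hydrogens, and it is double-bonded to N1. N1 carries the formal positive charge and a methyl group. A single bond joins the two nitrogens. N2 carries the formal negative charge, and next to it sits a methoxycarbonyl group, attached through its carbonyl carbon. The two formal charges cancel, and the molecule as a whole is neutral.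

What about `[CH:3]#[C:9]Br`? It has two carbons joined by a triple bond. C9 bears the bromine, and C3 bears the one hydrogen.

Which bonds have to change? Two bonds form, both between the two molecules. C4-C3 joins the methylene end to the carbon that bears hydrogen, and N2-C9 joins the negatively charged nitrogen to the carbon that bears bromine. C4-N1 drops to a single bond. C3-C9, a triple bond in the alkyne, is drawn as a double bond on the right.

And what is new in `COC(=O)[N:2]1[C:9](Br)=[CH:3][CH2:4][N:1]1C`? You now have a five-membered ring that holds both nitrogens, and the formal charges are gone. C4 is a ring methylene bonded to C3, C3 keeps its hydrogen, and C9 keeps its bromine and now bears N2 as well.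

Gas phase, electronic energies, barriers from the separated molecules; the geometries come from B3LYP-D3(BJ)/def2-SVP. This step's barrier reads 5.1 kcal/mol at B3LYP-D3(BJ)/def2-SVP and 8.1 kcal/mol at B3LYP-D3(BJ)/def2-TZVP, a move by +3.0 kcal/mol. In its class, 53 steps computed alike, the same change comes to +3.3 kcal/mol in the median and to between +2.9 kcal/mol and +4.3 kcal/mol in eight of ten: this step lies inside that span. What to allow for on a next step of this class computed alike: 1.0 kcal/mol around the barrier at B3LYP-D3(BJ)/def2-SVP with the class's median added, as in eight of ten or more of these steps. For this step the sum is 8.4 kcal/mol and the barrier at B3LYP-D3(BJ)/def2-TZVP 8.1 kcal/mol: 0.3 kcal/mol apart, within the allowance; taken as it is, the barrier at B3LYP-D3(BJ)/def2-SVP misses that at B3LYP-D3(BJ)/def2-TZVP by 3.0 kcal/mol; this step is one of the 53 steps counted.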